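The ring of six reacting atoms at the saddle point belongs to this reaction: `[H]/N=C/[C:4](=[CH2:6])[CH2:7][C:1](C)(O)[NH2:2]>>[H]/[N:2]=[C:1](/C)O.[H]/N=C/[C:4]([CH3:6])=[CH2:7]`. A carbon-hydrogen bond forms, a carbon-carbon bond breaks, a hydrogen-nitrogen bond breaks, a carbon-carbon single bond becomes a double bond, a carbon-nitrogen single bond becomes a double bond and a carbon-carbon double bond becomes a single bond: this step and the other members of its class, steps that start from one molecule, taken from two public data sets and computed anew, share this pattern of bonds. For the class it counts which bonds change and which of them share an atom, nothing else in the molecule; no member has more than 10 non-hydrogen atoms.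

The reactant is one open-chain molecule. C1 bears a methyl group, a hydroxyl group, the amino nitrogen N2 and the methylene carbon C7. C7 links C1 to C4, and C4 bears an imine group through the imine carbon and a terminal methylene, C6, through a double bond. H2 is one of the two hydrogens on N2. In the step, the N2-H2 bond breaks and C6-H2 forms, placing H2 on the terminal methylene carbon. C1-C7 breaks, and this divides the chain into two molecules. In one product, C1-N2 rises to a double bond, and N2 now bears one hydrogen. In the other, C7-C4 rises to a double bond, which makes C7 a terminal methylene carbon, and C4-C6 drops to a single bond, which makes C6 a methyl carbon on C4.

The two barriers told here count from the minimum at the reactant end of the path; in this class one molecule passes through the saddle point; all at B3LYP-D3(BJ)/def2-SVP in the gas phase, the geometries and harmonic frequencies too. At absolute zero the vibrations still hold energy, the zero-point energy; its change up to the saddle point corrects the electronic barrier. This step's barrier is 38.8 kcal/mol in electronic energy and 34.7 kcal/mol with zero-point energy: a correction of -4.1 kcal/mol. -4.6 kcal/mol is the median correction over 44 of the class's steps, and -5.4 kcal/mol to -3.5 kcal/mol holds four in five of them; the step told here lies inside that range. The rule to carry over: electronic barrier less 4.6 kcal/mol gives the barrier with zero-point energy, within 1.1 kcal/mol for at least four in five counted steps. On this step the rule predicts 34.2 kcal/mol, the calculation finds 34.7 kcal/mol, 0.5 kcal/mol away, inside the margin. This step's electronic barrier is better taken from ωB97M-V/def2-TZVP, which on the same geometries gives 48.1 kcal/mol.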